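Bonds to make in `C[C:5]#[N+:9][CH2-:7].C[C:4]#[C:6]c1ccc(F)cc1>>C[C:5]1=[N:9][CH2:7][C:4](C)=[C:6]1c1ccc(F)cc1`: C5-C6 and C7-C4. What gets given up is multiple-bond character: C6-C4 goes from triple to double as drawn. As drawn, from left to right, this step is a 1,3-dipolar cycloaddition of a nitrile ylide to an alkyne.

The nitrile ylide `[CH2-:7][N+:9]#[C:5]C` has a methyl group on C5, a triple bond from C5 to N9, a formal plus charge on N9, and a single bond from N9 to C7, a methylene end with a formal minus charge. The alkyne `C[C:4]#[C:6]c1ccc(F)cc1` is internal: C4 carries a methyl group, C6 a para-fluorophenyl ring. The two ends of the ylide, C5 and C7, are the atoms that take up the alkyne: C5 bonds to the aryl-bearing C6, C7 to the methyl-bearing C4. New in `C[C:5]1=[N:9][CH2:7][C:4](C)=[C:6]1c1ccc(F)cc1` is a neutral five-membered ring of C5, N9, C7, C4 and C6. In it C5 carries its methyl group and a double bond to N9, C7 is a ring methylene between N9 and C4, and C4 and C6 bear their methyl and aryl groups on the ring double bond.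

The geometries come from B3LYP-D3(BJ)/def2-SVP; the barriers, electronic energies in the gas phase, count from the separated molecules. This step's barrier reads 10.2 kcal/mol at M06-2X/def2-TZVP and 9.8 kcal/mol at ωB97M-V/def2-TZVP, a move by -0.4 kcal/mol. Eight of ten of the 143 steps of its class computed alike show a move between -0.7 kcal/mol and 0.0 kcal/mol, with a median of -0.4 kcal/mol: this step lies inside that span. The class's median move is small, -0.4 kcal/mol, so it is the allowance that counts; for a next step of this class computed alike, add the class's median to its barrier at M06-2X/def2-TZVP and allow 0.4 kcal/mol either way for the barrier at ωB97M-V/def2-TZVP: it held in eight of ten or more of these steps. With nothing added this step's barriers at M06-2X/def2-TZVP and at ωB97M-V/def2-TZVP lie 0.4 kcal/mol apart; once the median is added the distance is 0.0 kcal/mol (the sum: 9.8 kcal/mol): within the allowance. This step belongs to the 143 steps counted.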